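The reaction as drawn is `C[NH:9][CH2:7][N:2](N)[CH3:5]>>N[N:2]=[CH2:7].C[NH:9][CH3:5]`, and in the reactant `C[NH:9][CH2:7][N:2]([CH3:5])N` the methylene carbon C7 stands between two nitrogens: N9, which bears a methyl group and one hydrogen, and N2, which bears the methyl carbon C5 and an amino group. The class of this step gathers steps that start from one molecule, drawn from a public data set and recomputed at one level, in each of which, as here, a carbon-nitrogen bond forms, two carbon-nitrogen bonds break and a carbon-nitrogen single bond becomes a double bond. Membership goes by the changing bonds and by which of them share an atom, not by what else the molecule bears; the largest member has 10 non-hydrogen atoms. The reactant is an open chain, and no atom in it carries a formal charge. C5 bears three hydrogens and C7 bears two. The methyl carbon C5 is the atom that changes partner: C5-N2 breaks and C5-N9 forms. C7-N9 breaks in the same step, and C7-N2 rises to a double bond. At the saddle point the reacting atoms C5, N2, C7 and N9 form a ring of four atoms. One molecule gives two: `[CH2:7]=[N:2]N`, in which N2 now bears C7 and the amino group alone, and `C[NH:9][CH3:5]`, in which N9 now bears two methyl groups and its hydrogen. The two barriers told here count from the minimum at the reactant end of the path; in this class one molecule passes through the saddle point; all at B3LYP-D3(BJ)/def2-SVP in the gas phase, the geometries and harmonic frequencies too. Zero-point energy is what a molecule's vibrations keep at absolute zero; a barrier takes in its change from starting point to saddle point. This step has an electronic barrier of 85.4 kcal/mol; with zero-point energy it stands at 82.0 kcal/mol: a correction of -3.4 kcal/mol. Four in five of 156 counted steps of the class show a correction from -3.6 kcal/mol to -1.6 kcal/mol, median -2.5 kcal/mol; this step's correction lies inside that range. The rule to carry over: electronic barrier less 2.5 kcal/mol gives the barrier with zero-point energy, within 1.1 kcal/mol for at least four in five counted steps. The rule's answer for this step is 82.9 kcal/mol, the calculated barrier 82.0 kcal/mol; they part by 0.9 kcal/mol: inside the margin.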